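In `O=[C:8]=[C:4](F)F.N#CC[C:6]#[C:3]C(F)(F)F>>N#CC[C:6]1=[C:3](C(F)(F)F)[C:4](F)(F)[C:8]1=O`, two bonds have to be made, C4-C3 and C8-C6, and as drawn no bond is broken outright. C4-C8, the carbon-carbon double bond of `O=[C:8]=[C:4](F)F`, drops to a single bond. C6-C3, the triple bond of `N#CC[C:6]#[C:3]C(F)(F)F`, drops to a double bond. C4 carries the two fluorine atoms and C8 the oxygen; C3 bears the trifluoromethyl group, and C6 the methylene group that holds the cyano group. The drawn product has a four-membered ring of C6, C3, C4 and C8.

The step drawn here, read from left to right, is a [2+2] cycloaddition of a ketene with an alkyne to a cyclobutenone.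

The saddle point and the minima on both sides were optimised at B3LYP-D3(BJ)/def2-SVP, and every other level in this discussion is a single point on those geometries. How high is the barrier at the level where the saddle point was found? What does each of the other levels give for it, and how far does each differ from the geometry's own level?

For what comes next, energies are given in electronic energy at B3LYP-D3(BJ)/def2-SVP in the gas phase and a barrier is counted from the separated molecules, unless something else is named. At the geometry's own level, the calculation finds a barrier that comes to 7.2 kcal/mol above the separated molecules, in electronic energy at B3LYP-D3(BJ)/def2-SVP in the gas phase. The single point with the other basis set on the same functional yields a barrier that comes to 4.9 kcal/mol above the separated molecules, in electronic energy at B3LYP-D3(BJ)/6-31G(d)//B3LYP-D3(BJ)/def2-SVP in the gas phase. Turning to another functional, we have a barrier that comes to 7.5 kcal/mol above the separated molecules, in electronic energy at PBE0-D3(BJ)/def2-TZVP//B3LYP-D3(BJ)/def2-SVP in the gas phase. The next single point yields a barrier that comes to 12.5 kcal/mol above the separated molecules, in electronic energy at ωB97M-V/def2-TZVP//B3LYP-D3(BJ)/def2-SVP in the gas phase. The remaining one gives a barrier that comes to 13.0 kcal/mol above the separated molecules, in electronic energy at ωB97X-D/6-311+G(d,p)//B3LYP-D3(BJ)/def2-SVP in the gas phase.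

Now the two ends of the step. The geometry's own level has a reaction energy that comes to -73.8 kcal/mol between the separate, relaxed molecules of the two sides, in electronic energy at B3LYP-D3(BJ)/def2-SVP in the gas phase. The single points, in the same sequence, have a reaction energy that comes to -76.0 kcal/mol between the separate, relaxed molecules of the two sides, in electronic energy at B3LYP-D3(BJ)/6-31G(d)//B3LYP-D3(BJ)/def2-SVP in the gas phase, then a reaction energy that comes to -77.1 kcal/mol between the separate, relaxed molecules of the two sides, in electronic energy at PBE0-D3(BJ)/def2-TZVP//B3LYP-D3(BJ)/def2-SVP in the gas phase. The remaining two have a reaction energy that comes to -73.2 kcal/mol between the separate, relaxed molecules of the two sides, in electronic energy at ωB97M-V/def2-TZVP//B3LYP-D3(BJ)/def2-SVP in the gas phase, and a reaction energy that comes to -74.7 kcal/mol between the separate, relaxed molecules of the two sides, in electronic energy at ωB97X-D/6-311+G(d,p)//B3LYP-D3(BJ)/def2-SVP in the gas phase.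

What remains is the difference between each single point and the geometry's own level, taken for the barrier and in the same sequence. To begin, from B3LYP-D3(BJ)/def2-SVP to B3LYP-D3(BJ)/6-31G(d)//B3LYP-D3(BJ)/def2-SVP the barrier, counted from the separated molecules, falls by 2.3 kcal/mol; both barriers are in electronic energy in the gas phase. Next, from B3LYP-D3(BJ)/def2-SVP to PBE0-D3(BJ)/def2-TZVP//B3LYP-D3(BJ)/def2-SVP the barrier, counted from the separated molecules, moves by 0.3 kcal/mol: the two values count as about the same; both barriers are in electronic energy in the gas phase. Then, from B3LYP-D3(BJ)/def2-SVP to ωB97M-V/def2-TZVP//B3LYP-D3(BJ)/def2-SVP the barrier, counted from the separated molecules, rises by 5.3 kcal/mol; both barriers are in electronic energy in the gas phase. For the remaining level, from B3LYP-D3(BJ)/def2-SVP to ωB97X-D/6-311+G(d,p)//B3LYP-D3(BJ)/def2-SVP the barrier, counted from the separated molecules, rises by 5.8 kcal/mol; both barriers are in electronic energy in the gas phase.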